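`C[Si-:9](C)[S@H+:1]CCC(F)F>>C[SiH:9](C)[S:1]CCC(F)F`

`C[Si-:9](C)[S@@H+:1]CCc1cc(F)cc(F)c1>>C[SiH:9](C)[S:1]CCc1cc(F)cc(F)c1`

Read from left to right, both reactions drawn here are of one class: each is a shift of a hydrogen from sulfur to silicon in the Lewis adduct of a silylene with a single thiol molecule, the second half of the insertion into the S-H bond, computed in the gas phase.

The difluoromethyl member and the 3,5-difluorophenyl member share one reacting core: a silicon atom, Si9, bearing two methyl groups and a formal negative charge, bonded to a sulfur atom, S1, bearing a hydrogen atom, H1, a carbon chain and a formal positive charge. In both reactions the S1-H1 bond breaks and the Si9-H1 bond forms. The Si9-S1 bond is drawn as a single bond on both sides of the arrow. The chain leaves S1 as two methylene groups in a row, and the one group changed between the members is attached to the second of them. In the difluoromethyl member that group is a carbon bearing two fluorine atoms and a hydrogen atom. In the 3,5-difluorophenyl member it is a benzene ring with a fluorine atom on each of the two carbons meta to the chain. The changed group therefore stands further off, beyond the neighbour of S1. Each product is a neutral molecule in which Si9 bears two methyl groups, the former H1 and S1, and S1 bears the chain with its group.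

Either member's barrier starts from the reactant at its lowest located minimum; gaps of 1.0 kcal/mol or less are left uncalled; both kinds of energy are computed on one set of geometries, optimised at B3LYP-D3(BJ)/def2-SVP, with the harmonic frequencies from there; every barrier below is computed at B3LYP-D3(BJ)/def2-SVP in the gas phase; a free energy here means 298.15 K and an ideal gas at 1 atm for every molecule.

In electronic energy, the difluoromethyl member has a barrier of 9.9 kcal/mol and the 3,5-difluorophenyl member one of 8.4 kcal/mol: the 3,5-difluorophenyl member has the lower barrier, by 1.5 kcal/mol.

The difluoromethyl member's barrier stands at 7.1 kcal/mol and the 3,5-difluorophenyl member's at 7.2 kcal/mol in free energy: 0.1 kcal/mol apart, and so too close to call.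

From electronic energy to free energy the difluoromethyl member's barrier moves by -2.8 kcal/mol and the 3,5-difluorophenyl member's by -1.2 kcal/mol: the gap (the 3,5-difluorophenyl member's barrier less the difluoromethyl member's) goes from -1.5 kcal/mol to +0.1 kcal/mol and so moves by 1.6 kcal/mol.

Across 157 counted pairs of 136 reactions in this class, the sizes of the moves have these medians: 2.2 kcal/mol for a barrier, 0.3 kcal/mol for a gap; for eight of ten gaps the move is 0.8 kcal/mol or less; where the gap is called in electronic energy, in 58 pairs, the order holds in free energy in 45, turns in none and is too close to call in 13; the class's count takes in this pair too.

Should a further pair of this class come up, the estimate of the gap in free energy is the gap in electronic energy, to within 0.8 kcal/mol in eight cases of ten; a barrier by itself moves by 2.2 kcal/mol in the median, at least twice as far as a gap (0.3 kcal/mol); these numbers leave aside how near the harmonic treatment comes to the truth.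

Here the gap moves by 1.6 kcal/mol, which is beyond the allowance of 0.8 kcal/mol; and the order that is called in electronic energy cannot be called in free energy.

How often such an estimate holds was counted on some computed cases of the class; for further cases it may hold less often.

Outside that comparison, on the same geometries, the more reliable ωB97M-V/def2-TZVP gives electronic barriers of 12.1 kcal/mol for the difluoromethyl member and 13.6 kcal/mol for the 3,5-difluorophenyl member. By those values the difluoromethyl member has the lower barrier, the reverse of the order found above. In free energy, by the same corrections as above, they become 9.3 kcal/mol for the difluoromethyl member and 12.4 kcal/mol for the 3,5-difluorophenyl member, so there the difluoromethyl member has the lower barrier.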